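Here are the structures as drawn: `c1cc(S(C)(=O)=O)ccc1CN1CCN(CC1)c1[c:9]c(c(OC(C)C)cc1)N(C(c1nccnc1)=O)C[CH:7]=[CH2:1]>>CC(C)Oc1ccc([c:9]2c1N(C(=O)c1cnccn1)C[CH:7][CH2:1]2)N1CCN(CC1)Cc1ccc(S(C)(=O)=O)cc1`.

C9 is a ring carbon that bears no substituent and carries the unpaired electron. One of its ring neighbours holds a piperazine nitrogen, and the other piperazine nitrogen bears a benzyl group with a methylsulfonyl substituent. The second ring neighbour of C9 holds the amide nitrogen, and the next ring carbon beyond that one bears an isopropoxy group. The amide nitrogen carries the pyrazine carbonyl group and an allyl group, whose methylene is bonded to C7. C7 is double-bonded to the terminal carbon C1.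

The reaction is a six-membered ring closure by an aryl radical onto an allyl group.

Which bonds have to change? C1-C9 forms, and this new bond closes the ring. C1-C7 becomes a single bond, and in the product C7 carries the unpaired electron. No bond breaks as drawn.

What does the double bond look like in the reactant? The optimised structure has a C1-C7 separation of 1.32 Å at the path's start.

How far apart are C1 and C9 at the saddle point, and what has become of C1-C7 there? The calculation yields C1-C9 of length 2.28 Å at the saddle, beside C1-C7 measuring 1.35 Å in the transition state.

And the product? Its computed geometry has C1-C9 measuring 1.51 Å at the product end of the path and a C1-C7 distance of 1.49 Å at the product end.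

How high is the barrier to this closure? For the energies, counting starts at the minimum at the start of the path, with gas-phase electronic energy. The origin of both geometries and energies is a neural network potential named OrbMol v2. For this closure, the computed result is a barrier that comes to 6.2 kcal/mol. The path began from a single starting conformer.

Where does the step finish in energy? The calculation assigns it a reaction energy that comes to -39.8 kcal/mol from the first minimum to the last. The potential imitates ωB97M-V with def2-TZVPD.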